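Let us begin with what the forecaster could see: the structures, the bonds that change, the level and the medium. It could see no number of the calculation. On our board stands the reaction as drawn: `CC(C)(C)[S@@:6](=[O:1])[S:2][CH2:3]c1ccc(Cl)cc1>>CC(C)(C)[S:6][OH:1].Clc1ccc([CH:3]=[S:2])cc1`. As drawn, from left to right, this step is a syn elimination of a thiosulfinate over five centres, giving a thiocarbonyl compound and a sulfenic acid.

We read the drawing slowly. S6 carries the tert-butyl group, the oxygen O1 and the sulfur S2. S2 is joined to C3, and C3 carries H3 and the para-chlorophenyl ring. Comparing the two sides, H3-O1 forms while H3-C3 and S2-S6 break. C3-S2 rises to a double bond and S6-O1 drops to a single bond. At the transition state the reacting atoms form a ring of five: O1, S6, S2, C3 and H3.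

How high should the climb be, and what should the transition state look like? The forecaster reasoned that the benzylic position of C3 would weaken H3-C3. It reasoned that S2-S6 would be long and weak and would stretch cheaply. It expected a price on the other side of the ledger, from a thiocarbonyl product of poor stability and from a poor angle at H3 in the five-membered ring. The forecaster judged that these costs would hold the barrier up against that help. For the geometry, the forecaster pictured H3 in mid-flight between C3 and O1 with both of its bonds stretched. It reasoned that the benzylic weakening and a stable sulfenic acid would keep the transition state from being late, and that the transition state would be central.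

Now we turn to the calculation, which locates a saddle point with a single imaginary frequency of 1355i cm-1, and the path runs in one stage. We watch the hydrogen in that mode: of the stretching of the three forming and breaking bonds in the imaginary mode, H3-C3 makes up 52%. At its other side, of the stretching of the three forming and breaking bonds in the imaginary mode, H3-O1 makes up 48%. And for the remaining bond, of the stretching of the three forming and breaking bonds in the imaginary mode, S2-S6 makes up 0%.

Take the carbon end of the hydrogen's path, where we find H3-C3 at 1.10 Å at the reactant end of the path and H3-C3 at 1.37 Å at the transition state. The forecast of 1.38 Å for H3-C3 is 0.01 Å longer than the calculated value and counts as a hit. At the oxygen end we read H3-O1 at 0.98 Å at the product end of the path and H3-O1 at 1.23 Å at the transition state. The forecast of 1.25 Å for H3-O1 is 0.02 Å longer than the calculated value and counts as a hit. The sulfur-sulfur bond shows S2-S6 at 2.24 Å at the reactant end of the path and S2-S6 at 2.54 Å at the transition state. The ring itself has an angle H3-C3-S2-S6 of 2° at the transition state.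

Lengths are one language and bonding is another, and for that we fix the terms: the charges are IAO charges and the bond orders are of Wiberg's kind, in the IAO basis, at B3LYP-D3(BJ)/def2-SVP. The two bonds to the hydrogen show an H3-O1 bond order of 0.45 at the transition state and an H3-C3 bond order of 0.43. The bond order of H3-C3 at the transition state, 0.43, and that of S2-S6, 0.45, are about the same. Along the heavy atoms we also have a C3-S2 bond order of 1.30 at the transition state and an S6-O1 bond order of 1.10. At the sulfur that holds the oxygen we set S6 with a charge of 0.90 e at the reactant end of the path beside S6 with a charge of 0.66 e at the transition state. The oxygen goes from O1 with a charge of -0.80 e at the reactant end of the path to O1 with a charge of -0.65 e at the transition state.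

How far has each bond come? H3-C3 has covered 55% of the way to its product bond order, and H3-O1 has covered 53% of the way to its product bond order. H3-C3 and H3-O1 are about equally far along at the transition state, and along the path H3-C3 and H3-O1 change together. For the sulfur-sulfur bond, S2-S6 has covered 46% of the way to its product bond order at the transition state. The three forming and breaking bonds have made 51% of their change in bond order on average. Where on the path does this place the saddle point? The blind forecast that the transition state would be central holds: the saddle point is central.

That leaves the energies, and for them unless something else is named, an energy here is an electronic energy at ωB97M-V/def2-TZVP on geometries from B3LYP-D3(BJ)/def2-SVP in the gas phase and a barrier is counted from the reactant at its lowest located minimum. The step as a whole carries an 18.1 kcal/mol reaction energy at ωB97M-V/def2-TZVP//B3LYP-D3(BJ)/def2-SVP in the gas phase, in electronic energy, between the separate, relaxed molecules of the two sides. Does a surrounding medium shift the climb? The barrier, counted from the reactant at its lowest located minimum, moves by 0.2 kcal/mol on the way from the gas phase into the SMD (solvation model based on density) continuum model of acetonitrile, at B3LYP-D3(BJ)/def2-SVP, in electronic energy: the two values count as about the same. We close on the height of the climb itself, where one set of structures, the saddle point and the minima on both sides as optimised at B3LYP-D3(BJ)/def2-SVP, gives a barrier in electronic energy above the reactant at its lowest located minimum in the gas phase of 14.7 kcal/mol at B3LYP-D3(BJ)/def2-SVP, 18.9 kcal/mol at B3LYP-D3(BJ)/6-31G(d), 18.4 kcal/mol at M06-2X/6-311+G(d,p), 14.5 kcal/mol at PBE0-D3(BJ)/def2-SVP and 24.5 kcal/mol at ωB97M-V/def2-TZVP. The blind forecast of 29.0 kcal/mol for the barrier in electronic energy above the reactant at its lowest located minimum at ωB97M-V/def2-TZVP//B3LYP-D3(BJ)/def2-SVP in the gas phase lies 4.5 kcal/mol over the calculated value.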